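For the step `[BH3-:8][NH3+:7].COC(OC)[CH:3]=[O:5]>>[BH2:8][NH2:7].COC(OC)[CH2:3][OH:5]`, which bonds change, and how high is the barrier?

H7-O5 and H8-C3 form, H7-N7 and B8-H8 break, and C3-O5 drops to a single bond in the same step. These changes can all be read off the two sides of the equation.

The left-hand partner with boron is ammonia borane. Its boron, B8, carries three hydrogens, H8 among them. Its nitrogen, N7, also carries three hydrogens, H7 among them. As drawn, B8 bears a formal negative charge, N7 bears a formal positive charge, and a single bond joins the two atoms.

The other partner is an aldehyde. Its carbon C3 carries one hydrogen, is double-bonded to O5, and is joined to a carbon that bears two methoxy groups. That carbon and its methoxy groups carry no labels, and they stand unchanged on the right-hand side.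

H8 goes from boron to carbon, and H7 goes from nitrogen to oxygen. Ammonia borane therefore gives up two hydrogens, one from each of its two heavy atoms. The aldehyde takes up both, one at each end of its carbon-oxygen double bond.

Two molecules stand on the right. One is aminoborane, in which B8 and N7 each carry two hydrogens and neither atom bears a formal charge. The other is an alcohol, in which C3 bears two hydrogens, the former H8 among them, and O5 bears the former H7 as a hydroxyl group. The aldehyde is thus reduced to the alcohol, and ammonia borane is the source of both hydrogens.

What remains is the height of the saddle point of this step.

Each number in a solvent rests on single points at the gas-phase geometries, in electronic energy at B3LYP-D3(BJ)/def2-SVP, and is set against the gas phase; the barrier is counted from the complex of the two partners; up to 0.5 kcal/mol counts as about the same.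

The calculation finds a barrier of 8.3 kcal/mol in the gas phase.

In the conductor-like model acetonitrile raises the barrier by 3.3 kcal/mol and toluene raises it by 1.8 kcal/mol.

In SMD acetonitrile raises the barrier by 5.1 kcal/mol and toluene raises it by 2.5 kcal/mol.

Between the conductor-like model and SMD the barrier differs most for acetonitrile: by 1.8 kcal/mol, SMD's being the higher.

The charges are IAO charges.

As drawn, the named atoms are the nitrogen N7, the boron B8, their hydrogens H7 and H8, the aldehyde carbon C3 and its oxygen O5; at them H7-N7 and B8-H8 break, H7-O5 and H8-C3 form, and C3-O5 drops to a single bond.

The named atoms bear about as much charge, whatever its sign, at the transition state as at the reactant end of the path: within 0.10 e.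

Take the 8,461 steps computed alike whose named atoms bear about as much charge, signs aside, at the transition state, within 0.10 e: in every 100 of them acetonitrile in the conductor-like model lowers the barrier in 54, leaves it about the same in 33 and raises it in 13; this step is among the 13 with the higher barrier; in SMD acetonitrile raises this step's barrier.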